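What does "the barrier" of this step mean, when one saddle point can carry several numbers?

Start with the drawing: `COC(=O)C[N+:3](=[CH2:1])[O-:8].COC[CH:9]=[CH2:2]>>COC[C@@H:9]1[O:8][N:3](CC(=O)OC)[CH2:1][CH2:2]1`. On the left, N3 bears a formal positive charge and carries O8, which bears a negative one. N3 also carries the methylene end C1 and a methylene leading to the methyl ester group. In the other partner, C9 carries the methoxymethyl group and C2 is a bare methylene end. C1-C2 and O8-C9 form as new bonds, while C1-N3 and C2-C9 each drop to a single bond. The product holds a ring of five atoms: C1, C2, C9, O8 and N3.

The step drawn here, read from left to right, is a 1,3-dipolar cycloaddition of a nitrone to an alkene.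

The forecaster reasoned that the unsubstituted carbon end offered no conjugation to lower the barrier. It judged the ester-bearing methylene on nitrogen only mildly withdrawing. The forecaster thought that neither partner was strongly polarised, and it expected a moderate orbital gap. A barrier typical of unactivated partners should follow. The forecaster assumed that electronic energies would look lower than free-energy barriers. For the overall energy, the forecaster reasoned that two sigma bonds would replace a carbon-carbon pi bond and the nitrone pi system. It expected an exothermic step despite the weak nitrogen-oxygen bond in the ring.

The level is ωB97M-V/def2-TZVP//B3LYP-D3(BJ)/def2-SVP in the gas phase, the energies are given in electronic energy and a barrier is counted from the separated molecules, unless something else is named.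

The calculation gives a barrier of 9.2 kcal/mol above the separated molecules, in electronic energy at ωB97M-V/def2-TZVP//B3LYP-D3(BJ)/def2-SVP in the gas phase. The blind forecast of 14.0 kcal/mol for the barrier in electronic energy above the separated molecules at ωB97M-V/def2-TZVP//B3LYP-D3(BJ)/def2-SVP in the gas phase came out 4.8 kcal/mol too high.

Now the starting point. The two partners also form a complex at the reactant end of the path, and that minimum is a zero of its own. The same saddle point then carries a barrier of 15.3 kcal/mol above the complex of the two partners, in electronic energy at ωB97M-V/def2-TZVP//B3LYP-D3(BJ)/def2-SVP in the gas phase. Next, look at the gap between the two zeros on the geometry's own footing. Counted from the complex of the two partners the barrier in electronic energy at B3LYP-D3(BJ)/def2-SVP in the gas phase is 9.5 kcal/mol higher than counted from the separated molecules. The depth of the complex is no sharp number here: in a double-zeta basis close partners borrow each other's basis functions, and that lowers both the complex and the transition state by a few kcal/mol against the separated molecules.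

Now keep the geometries and change only the method of the energy. The barrier in electronic energy above the separated molecules in the gas phase, always with the saddle point and the minima on both sides as optimised at B3LYP-D3(BJ)/def2-SVP, comes to 2.1 kcal/mol at B3LYP-D3(BJ)/def2-SVP, 7.9 kcal/mol at M06-2X/6-311+G(d,p), 4.2 kcal/mol at M06-2X/6-31G(d) and 9.2 kcal/mol at ωB97M-V/def2-TZVP. With B3LYP-D3(BJ)/def2-SVP as the reference, M06-2X/6-311+G(d,p)//B3LYP-D3(BJ)/def2-SVP gives a barrier, counted from the separated molecules, that is 5.8 kcal/mol higher, in electronic energy in the gas phase. Likewise, with B3LYP-D3(BJ)/def2-SVP as the reference, M06-2X/6-31G(d)//B3LYP-D3(BJ)/def2-SVP gives a barrier, counted from the separated molecules, that is 2.1 kcal/mol higher, in electronic energy in the gas phase.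

Last comes the medium, with two continuum models for each of two solvents. The barrier, counted from the separated molecules, rises by 2.8 kcal/mol on the way from the gas phase into a conductor-like polarizable continuum model of toluene, at B3LYP-D3(BJ)/def2-SVP, in electronic energy, and the barrier, counted from the separated molecules, rises by 2.7 kcal/mol on the way from the gas phase into the SMD (solvation model based on density) continuum model of toluene, at B3LYP-D3(BJ)/def2-SVP, in electronic energy. Turning to the other solvent, the barrier, counted from the separated molecules, rises by 5.3 kcal/mol on the way from the gas phase into a conductor-like polarizable continuum model of acetonitrile, at B3LYP-D3(BJ)/def2-SVP, in electronic energy, and the barrier, counted from the separated molecules, rises by 5.0 kcal/mol on the way from the gas phase into the SMD (solvation model based on density) continuum model of acetonitrile, at B3LYP-D3(BJ)/def2-SVP, in electronic energy.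

Where does the step lead? It ends at the ring `COC[C@H]1CCN(CC(=O)OC)O1`. The step has a reaction energy that comes to -33.6 kcal/mol between the minima at the two ends of the path, in electronic energy at ωB97M-V/def2-TZVP//B3LYP-D3(BJ)/def2-SVP in the gas phase. The same path shows a reaction energy that comes to -28.2 kcal/mol between the minima at the two ends of the path, in electronic energy at B3LYP-D3(BJ)/def2-SVP in the gas phase. The step also has a reaction energy that comes to -39.7 kcal/mol between the separate, relaxed molecules of the two sides, in electronic energy at ωB97M-V/def2-TZVP//B3LYP-D3(BJ)/def2-SVP in the gas phase. For the overall energy change, the blind forecast of -31.0 kcal/mol for the reaction energy in electronic energy between the separate, relaxed molecules of the two sides at ωB97M-V/def2-TZVP//B3LYP-D3(BJ)/def2-SVP in the gas phase came out 8.7 kcal/mol too high.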